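Start from the drawing: `Fc1cccc(-c2ncccc2[CH:2]=[O:5])c1.[IrH+:4]<-1<-2<-3<-45(<-[cH]6[cH-]4[cH]1[cH]3[cH]26)<-[NH2:7]CC[N:1]5S(=O)(=O)C>>Fc1cccc(-c2ncccc2[CH2:2][OH:5])c1.[Ir+:4]<-1<-2<-3<-45([NH:7]CC[N:1]5S(=O)(C)=O)<-[cH]5[cH]1[cH]4[cH-]2[cH]35`. Begin at the fluorine on the benzene ring and cross to the pyridine ring. On the carbon next door to that link sits the aldehyde, with C2 double-bonded to O5. Now go to the second partner: H7 sits on N7, N7 is bonded to Ir4, and H4 is bonded directly to Ir4. That brings us to the metal. At the start Ir4 holds cyclopentadienyl and a mesylated ethylenediamine. The step is the reduction of a carbonyl group by an iridium hydride and the amine bound beside it. As drawn, C2-H4 and O5-H7 form, and Ir4-H4 and N7-H7 break. The origin of both geometries and energies is OrbMol v2, a neural network potential. The charges drawn on the metal and on its ring cancel, and the complex is neutral. The two molecules lie together as a single complex at the start and at the end.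

The forecaster had the structures, the type of step, the method and a remark on the start, and no number. The forecaster took H4 for a good donor, with the ring ligand and N1 pushing electron density onto Ir4, and with the mesyl group taking a little of it back while helping to stabilise the electron-poor amido product. Coordination to the metal looked to make the proton on N7 acidic, and the forecaster pictured it already hydrogen-bonded to O5 in the first minimum, which pre-organised a closed outer-sphere ring and left separation and entropy costs out of the barrier. The aldehyde seemed a strong acceptor, further activated at C2 by the electron-poor pyridine ring. The forecaster saw little strain, judged that the twisted fluoroaryl group merely limited conjugation, and expected the aromatic ring to gain a weak attraction to the ring ligand, all of which pointed it to a low barrier. The transfer was pictured as concerted but asynchronous, with the hydride moving first and the proton lagging. With such a good acceptor the forecaster expected an early to middling saddle point, with H4 still far from C2 and only modestly stretched from Ir4. The forecaster judged the step exothermic, reasoning that reducing an aldehyde to a primary alcohol outweighed the cost of making the unsaturated metal amido, which nitrogen donation stabilised and to which the alcohol could stay hydrogen-bonded through N7.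

Now the calculation, energies first. OrbMol v2 imitates ωB97M-V/def2-TZVPD; a small network taught at this level on like steps corrected its electronic energies. Zero-point energy is left out of the electronic energies, while a hydrogen moves in this step. Barriers count from the first minimum, in gas-phase electronic energy. The path passes through a saddle point 18.2 kcal/mol above the start. The start is one located arrangement of the partners, in one conformer, which need not be the lowest. The guess for the barrier, 8.0 kcal/mol, lay 10.2 kcal/mol too low. The second minimum sits 1.7 kcal/mol above the first. For the end minus the start the guess stood at -7.0 kcal/mol, 8.7 kcal/mol too low. That leaves a barrier that comes to 16.5 kcal/mol for the way back.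

Now the geometry, atom by atom. The hydride still bridges metal and carbon at the saddle point, nearer to carbon, while the proton is on the move. At the saddle point C2-H4 is 1.22 Å, in the product form 1.09 Å. For C2-H4 at the saddle the guess stood at 1.60 Å, 0.38 Å too long. Ir4-H4 is 1.59 Å in the reactant form and 1.89 Å in the transition structure. The forecast of 1.71 Å for Ir4-H4 at the saddle point came out 0.18 Å too short. In the reactant form N7-H7 is 1.02 Å, at the saddle point 1.20 Å. In the product form O5-H7 reads 0.97 Å. The saddle-point length of O5-H7 is left out, as the method fixes it less well.

Last, the frame around these atoms. O5-C2 is 1.21 Å in the reactant form, 1.33 Å at the saddle point and 1.41 Å in the product form. Ir4-N7 passes from 2.14 Å through 2.08 Å at the saddle point to 1.93 Å. Ir4-N1 is 2.07 Å at the transition state, against 2.12 Å in the reactant form and 2.03 Å in the product form. The angle Ir4-H4-C2 is 147° in the transition state. At the transition state the angle N7-H7-O5 comes to 163°. The aromatic ring on C2 faces the ring ligand of Ir4, and the opposite arrangement was not computed.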